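`C[C:6](C)=[CH:4]Br.C[C:1](=[O:7])[O:8][OH:2]`

Start with what sits where on the bench drawing. Two methyl groups sit on C6, while C4 carries a bromine and one hydrogen, and C6 and C4 share the double bond. In the peracid, C1 carries a methyl group, a doubly bonded O7 and a singly bonded O8. O8 is joined to O2, and O2 carries H2. The step as drawn is `C[C:6](C)=[CH:4]Br.C[C:1](=[O:7])[O:8][OH:2]>>C[C:6]1(C)[C@@H:4](Br)[O:2]1.C[C:1]([OH:7])=[O:8]`.

As drawn, from left to right, this step is an epoxidation of an alkene by a peracid (the Prilezhaev reaction).

Reading across the arrow, O2 leaves O8 and ends up bonded to both C6 and C4, while H2 moves from O2 to O7. So C6-O2 and C4-O2 are new bonds, H2-O7 forms, and O2-O8 and O2-H2 break. These bonds are followed one by one below, and by bond order is meant the Wiberg bond order in the IAO basis.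

The forecaster reasoned that all these changes would occur in a single concerted event through one transition state. The forecaster thought that the two methyl groups would make C6 the electron-rich end of the double bond, which is probably mistaken, since methyl groups push π density toward the far carbon, here C4. It reasoned that the bromine on C4 would pull electron density away. In the forecaster's view, the electrophilic oxygen O2 should therefore approach C6 more closely, and C6-O2 should develop before C4-O2. On the barrier, the forecaster argued that the methyl groups would lower it and that the bromine would raise it somewhat. The forecaster expected the transition state to be central because the proton shift and the O2-O8 cleavage should be well advanced while ring closure should not.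

Now for the calculation. From here on, unless the sentence names something else, read every energy as electronic energy at B3LYP-D3(BJ)/def2-SVP in the gas phase and every barrier as measured from the complex of the two partners. On the shape of the path, the blind forecast that the path would run in one stage holds: the path runs in one stage.

Where does the transition state lie? The transition state comes at 40% of the stretch of the path in which the bonds change. The blind forecast that the transition state would be central does not hold: early or late is judged here by the bond orders: on average the several forming and breaking bonds have come 29% of their way at the transition state (early under 40%, late over 60%), which makes it early; the place on the way, in per cent of the stretch, is a second measure.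

The atoms to watch are O2 and H2. 40% of the way along the stretch of the path in which the bonds change, the electronic energy at B3LYP-D3(BJ)/def2-SVP in the gas phase lies 19.7 kcal/mol above the complex of the two partners; C6-O2 measures 1.97 Å (bond order 0.34), C4-O2 measures 2.16 Å (0.28), H2-O7 measures 1.60 Å (0.16), O2-H2 measures 1.02 Å (0.70), O2-O8 measures 1.86 Å (0.49). The guess that the proton shift would be further advanced than ring closure at the transition state does not hold.

How high is the climb to this saddle point? The calculation gives a barrier of 29.6 kcal/mol above the complex of the two partners, in electronic energy at ωB97M-V/def2-TZVP//B3LYP-D3(BJ)/def2-SVP in the gas phase. On the path itself the figure is a barrier of 19.7 kcal/mol above the complex of the two partners, in electronic energy at B3LYP-D3(BJ)/def2-SVP in the gas phase. The blind forecast of 14.0 kcal/mol for the barrier in electronic energy above the complex of the two partners at B3LYP-D3(BJ)/def2-SVP in the gas phase proved 5.7 kcal/mol too low.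

Do the bonds change together or one after the other? The blind forecast that C6-O2 would change before C4-O2 along the path holds: along the path C4-O2 lags behind C6-O2. For the two carbons, C6-O2 is half changed at 47% of the stretch of the path in which the bonds change, and C4-O2 is half changed at 63% of that stretch. The bond that O2 gives up to O8 has its own figure: O2-O8 is half changed at 40% of that stretch.

Now the hydrogen H2. Along the path H2-O7 and O2-H2 change together. Set against the oxygen pair, along the path O2-O8 changes before H2-O7.

Then O2-O8 and H2-O7 are the bonds to read. 76% of the way along the stretch of the path in which the bonds change, the electronic energy at B3LYP-D3(BJ)/def2-SVP in the gas phase lies 2.8 kcal/mol above the complex of the two partners; C6-O2 measures 1.61 Å (bond order 0.75), C4-O2 measures 1.84 Å (0.63), H2-O7 measures 1.35 Å (0.39), O2-H2 measures 1.20 Å (0.47), O2-O8 measures 2.19 Å (0.10). At 76% of that stretch the path is not yet at its end: the energy there lies 59.0 kcal/mol above the minimum at the product end of the path. The step as a whole carries a -56.2 kcal/mol reaction energy between the minima at the two ends of the path, in electronic energy at B3LYP-D3(BJ)/def2-SVP in the gas phase.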